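Which bonds have to be made and which broken in `C[C:2](C)=[S+:3][O-:1].COC[C:5](C(=O)OC)=[CH2:7]>>COC[C@@:5]1(C(=O)OC)[O:1][S:3][C:2](C)(C)[CH2:7]1`? As drawn, from left to right, this step is a 1,3-dipolar cycloaddition of a sulfine (a thiocarbonyl oxide) to an alkene.

Two bonds form, C2-C7 and O1-C5. None breaks outright. C2-S3 drops to a single bond, and C7-C5 drops to a single bond.

What are the two molecules on the left? The sulfine `C[C:2](C)=[S+:3][O-:1]` carries two methyl groups on C2, and C2 is double-bonded to S3. S3 bears the formal positive charge, and O1, singly bonded to S3, bears the formal negative charge. The alkene `[CH2:7]=[C:5](COC)C(=O)OC` has a methylene end, C7, double-bonded to C5, and C5 bears a methoxycarbonyl group and a methoxymethyl group.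

Which end of the alkene takes which end of the sulfine? C2, with its two methyl groups, bonds to the methylene end C7. O1 bonds to C5, the alkene carbon with the two substituents.

What stands on the right? The single product, `COC[C@:5]1(C(=O)OC)[CH2:7][C:2](C)(C)[S:3][O:1]1`, is a five-membered ring that runs O1, S3, C2, C7, C5 and closes back to O1. It has no formal charges. C5 is a stereocentre, drawn in one configuration.

The energies are electronic, in the gas phase; a reaction energy is the difference between the separate, relaxed molecules of the two sides; both levels are run on one set of geometries, from B3LYP-D3(BJ)/def2-SVP. This step's reaction energy reads -37.5 kcal/mol at B3LYP-D3(BJ)/def2-SVP and -19.4 kcal/mol at B3LYP-D3(BJ)/def2-TZVP: the reaction energy shifts by +18.1 kcal/mol. In this class, with 512 steps counted, the same change of level shifts the reaction energy by +18.3 kcal/mol in the median, by +17.3 kcal/mol to +19.8 kcal/mol in eight of ten; this step is among those counted and lies inside that span. For a further step of this class, the reaction energy at B3LYP-D3(BJ)/def2-TZVP is estimated as the one at B3LYP-D3(BJ)/def2-SVP plus 18.3 kcal/mol, usually to within 1.5 kcal/mol, as far as that span reaches from the median; such a margin covers the move from one level to the other and says nothing of the error left at the second. This step by the rule: -37.5 kcal/mol plus 18.3 kcal/mol comes to -19.2 kcal/mol; at B3LYP-D3(BJ)/def2-TZVP the calculation gives -19.4 kcal/mol; the difference, 0.2 kcal/mol, is inside the margin.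

How often such an estimate holds was counted on some computed cases of the class; for further cases it may hold less often.

With the geometries unchanged, a better level, ωB97M-V/def2-TZVP, gives this step a reaction energy of -30.9 kcal/mol.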